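I start with the drawing: `CC[C@@:5]1(C(C)(C)C)[CH2:6][C:8](=O)[O:3]1>>CC[C:5](C(C)(C)C)=[O:3].O=[C:8]=[CH2:6]`. On the left stands a four-membered ring. Its atoms are C5, C6, C8 and O3. C5 carries an ethyl group and a tert-butyl group. C6 is a methylene. C8 carries a carbonyl oxygen outside the ring. O3 links C8 to C5. On the right, C5 and O3 sit in one molecule, and C6 and C8 sit in the other. So C6-C5 breaks and O3-C8 breaks. C6-C8 rises to a double bond, and C5-O3 rises to a double bond. As drawn, from left to right, this step is a [2+2] cycloreversion of a beta-lactone to a ketene and a carbonyl compound.

How high is the barrier? From where do I count it? Does the number move when the method changes? Does it move when a solvent model is added? I take these in turn.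

I fix my terms now: unless something else is named, an energy here is an electronic energy at ωB97M-V/def2-TZVP on geometries from B3LYP-D3(BJ)/def2-SVP in the gas phase, and a barrier is counted from the reactant at its lowest located minimum. This step carries a 56.1 kcal/mol barrier in electronic energy above the reactant at its lowest located minimum at ωB97M-V/def2-TZVP//B3LYP-D3(BJ)/def2-SVP in the gas phase.

Now the starting point. The minimum at the reactant end of the path is a zero of its own. That count comes to a 56.1 kcal/mol barrier in electronic energy above the minimum at the reactant end of the path at ωB97M-V/def2-TZVP//B3LYP-D3(BJ)/def2-SVP in the gas phase.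

Next, the method. I keep the geometries and swap what is evaluated on them. The barrier in electronic energy above the reactant at its lowest located minimum in the gas phase, always with the saddle point and the minima on both sides as optimised at B3LYP-D3(BJ)/def2-SVP, comes to 51.3 kcal/mol at B3LYP-D3(BJ)/def2-SVP, 51.9 kcal/mol at B3LYP-D3(BJ)/6-31G(d), 48.6 kcal/mol at B3LYP-D3(BJ)/def2-TZVP, 57.6 kcal/mol at ωB97X-D/6-311+G(d,p) and 56.1 kcal/mol at ωB97M-V/def2-TZVP.

I take the shifts one at a time. Holding the functional, going from B3LYP-D3(BJ)/def2-SVP to B3LYP-D3(BJ)/6-31G(d)//B3LYP-D3(BJ)/def2-SVP, in electronic energy in the gas phase, moves the barrier, counted from the reactant at its lowest located minimum, by 0.6 kcal/mol, which counts as about the same. Holding it again, going from B3LYP-D3(BJ)/def2-SVP to B3LYP-D3(BJ)/def2-TZVP//B3LYP-D3(BJ)/def2-SVP, in electronic energy in the gas phase, lowers the barrier, counted from the reactant at its lowest located minimum, by 2.7 kcal/mol. Changing the functional as well, going from B3LYP-D3(BJ)/def2-SVP to ωB97X-D/6-311+G(d,p)//B3LYP-D3(BJ)/def2-SVP, in electronic energy in the gas phase, raises the barrier, counted from the reactant at its lowest located minimum, by 6.3 kcal/mol.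

Solvent comes last. Four continuum treatments remain, and I go through them one by one. I begin here: going from the gas phase to a conductor-like polarizable continuum model of acetonitrile at B3LYP-D3(BJ)/def2-SVP, in electronic energy, moves the barrier, counted from the reactant at its lowest located minimum, by 0.2 kcal/mol, which counts as about the same. Then, going from the gas phase to the SMD (solvation model based on density) continuum model of acetonitrile at B3LYP-D3(BJ)/def2-SVP, in electronic energy, moves the barrier, counted from the reactant at its lowest located minimum, by 0.1 kcal/mol, which counts as about the same. Next, going from the gas phase to a conductor-like polarizable continuum model of toluene at B3LYP-D3(BJ)/def2-SVP, in electronic energy, moves the barrier, counted from the reactant at its lowest located minimum, by 0.0 kcal/mol, which counts as about the same. Lastly, going from the gas phase to the SMD (solvation model based on density) continuum model of toluene at B3LYP-D3(BJ)/def2-SVP, in electronic energy, moves the barrier, counted from the reactant at its lowest located minimum, by 0.3 kcal/mol, which counts as about the same.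

Where does the step lead? The path shows a reaction energy of 19.3 kcal/mol in electronic energy between the minima at the two ends of the path at B3LYP-D3(BJ)/def2-SVP in the gas phase. The step has a reaction energy of 22.0 kcal/mol in electronic energy between the minima at the two ends of the path at ωB97M-V/def2-TZVP//B3LYP-D3(BJ)/def2-SVP in the gas phase.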